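Start with what is drawn. `C1CC[S:4]C1` is a saturated five-membered ring with one sulfur in it. That sulfur is S4, and it has a ring carbon on each side. In `C/C=C/[CH2:6][Br:1]`, C6 is a methylene carbon that carries Br1. C6 also stands next to a carbon-carbon double bond, and the far end of that double bond carries a methyl group. The step as drawn is `C1CC[S:4]C1.C/C=C/[CH2:6][Br:1]>>C/C=C/[CH2:6][S+:4]1CCCC1.[Br-:1]`. The step drawn here, read from left to right, is a bimolecular alkylation of a sulfide by an alkyl halide to a sulfonium salt. S4-C6 forms and C6-Br1 breaks. Two neutral molecules go in, and a sulfonium cation and a bromide anion come out.

From the structures one would expect S4 to attack C6 from the side opposite Br1. The forecaster reasoned that a soft sulfur and a readily departing bromide should be well matched. It reasoned that a primary carbon should be easy to reach, and that the neighbouring double bond should lower the barrier. The forecaster thought the ring sulfur should be a somewhat better nucleophile than an open-chain sulfide. For the end of the step, the forecaster assumed that the surrounding medium should stabilize both ions. It reasoned that the new carbon-sulfur bond should be weaker than the carbon-bromine bond it replaces, and that the gain should come mainly from ion solvation. It expected the products to end below the separated reactants.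

When someone quotes me a barrier, my first question is which barrier. One saddle point can carry several correct numbers, and each answers a different question. Energies are given in electronic energy at ωB97M-V/def2-TZVP//B3LYP-D3(BJ)/ma-def2-SVP (with p functions on hydrogen) in a conductor-like polarizable continuum model of acetonitrile, unless something else is named, and a barrier is counted from the separated molecules; the geometries were optimised in that medium too. The calculation starts with a barrier of 11.4 kcal/mol in electronic energy above the separated molecules at ωB97M-V/def2-TZVP//B3LYP-D3(BJ)/ma-def2-SVP (with p functions on hydrogen) in a conductor-like polarizable continuum model of acetonitrile. The blind forecast of 16.0 kcal/mol for the barrier in electronic energy above the separated molecules at ωB97M-V/def2-TZVP//B3LYP-D3(BJ)/ma-def2-SVP (with p functions on hydrogen) in a conductor-like polarizable continuum model of acetonitrile lies 4.6 kcal/mol over the calculated value.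

Now we can walk through the kinds of energy, one at a time. Zero-point energy is the vibrational energy that a molecule keeps even in its lowest vibrational state. With that term in place, the saddle point stands at a barrier of 11.6 kcal/mol in electronic energy with zero-point energy above the separated molecules at ωB97M-V/def2-TZVP//B3LYP-D3(BJ)/ma-def2-SVP (with p functions on hydrogen) in a conductor-like polarizable continuum model of acetonitrile. Enthalpy brings a barrier of 11.9 kcal/mol in enthalpy above the separated molecules at ωB97M-V/def2-TZVP//B3LYP-D3(BJ)/ma-def2-SVP (with p functions on hydrogen) in a conductor-like polarizable continuum model of acetonitrile. Free energy comes in with a barrier of 22.3 kcal/mol in free energy (harmonic, 1 atm) above the separated molecules at ωB97M-V/def2-TZVP//B3LYP-D3(BJ)/ma-def2-SVP (with p functions on hydrogen) in a conductor-like polarizable continuum model of acetonitrile. Treating the low modes separately gives a barrier of 23.6 kcal/mol in free energy (low modes after Grimme, 1 atm) above the separated molecules at ωB97M-V/def2-TZVP//B3LYP-D3(BJ)/ma-def2-SVP (with p functions on hydrogen) in a conductor-like polarizable continuum model of acetonitrile. A change of standard state brings a barrier of 21.7 kcal/mol in free energy (low modes after Grimme, 1 M) above the separated molecules at ωB97M-V/def2-TZVP//B3LYP-D3(BJ)/ma-def2-SVP (with p functions on hydrogen) in a conductor-like polarizable continuum model of acetonitrile. The harmonic treatment on that standard state gives a barrier of 20.4 kcal/mol in free energy (harmonic, 1 M) above the separated molecules at ωB97M-V/def2-TZVP//B3LYP-D3(BJ)/ma-def2-SVP (with p functions on hydrogen) in a conductor-like polarizable continuum model of acetonitrile.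

All of these climbs begin from the two molecules apart. The partners can also meet first in a complex at the reactant end of the path, and that minimum is a starting point of its own. From there the calculation has a barrier of 14.9 kcal/mol in electronic energy above the complex of the two partners at ωB97M-V/def2-TZVP//B3LYP-D3(BJ)/ma-def2-SVP (with p functions on hydrogen) in a conductor-like polarizable continuum model of acetonitrile. The same starting point carries a barrier of 15.1 kcal/mol in free energy (low modes after Grimme, 1 M) above the complex of the two partners at ωB97M-V/def2-TZVP//B3LYP-D3(BJ)/ma-def2-SVP (with p functions on hydrogen) in a conductor-like polarizable continuum model of acetonitrile. Counted from the complex of the two partners the barrier in electronic energy at B3LYP-D3(BJ)/ma-def2-SVP (with p functions on hydrogen) in a conductor-like polarizable continuum model of acetonitrile is 4.6 kcal/mol higher than counted from the separated molecules. One caution: in a basis of this size each partner borrows the other's basis functions once the two are close, which lowers the complex and the transition state by a few kcal/mol against the separated molecules (basis-set superposition).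

That leaves the place where the step ends. The step shows a reaction energy of -8.5 kcal/mol in electronic energy between the separate, relaxed molecules of the two sides at ωB97M-V/def2-TZVP//B3LYP-D3(BJ)/ma-def2-SVP (with p functions on hydrogen) in a conductor-like polarizable continuum model of acetonitrile. The blind forecast of -4.0 kcal/mol for the reaction energy in electronic energy between the separate, relaxed molecules of the two sides at ωB97M-V/def2-TZVP//B3LYP-D3(BJ)/ma-def2-SVP (with p functions on hydrogen) in a conductor-like polarizable continuum model of acetonitrile lies 4.5 kcal/mol over the calculated value. The path shows a reaction energy of -11.1 kcal/mol in electronic energy between the minima at the two ends of the path at ωB97M-V/def2-TZVP//B3LYP-D3(BJ)/ma-def2-SVP (with p functions on hydrogen) in a conductor-like polarizable continuum model of acetonitrile. The second method shows a reaction energy of -11.2 kcal/mol in electronic energy between the minima at the two ends of the path at B3LYP-D3(BJ)/ma-def2-SVP (with p functions on hydrogen) in a conductor-like polarizable continuum model of acetonitrile.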